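In `C[C:1]#[N+:7][S-:9].C[CH:6]=[O:5]>>C[C:1]1=[N:7][S:9][O:5][C@H:6]1C`, a methyl group sits on C1 of the nitrile sulfide, and a methyl group and a hydrogen sit on C6, the carbonyl carbon of acetaldehyde. C1, N7 and S9 form a chain with S9 at its end, and O5 is the carbonyl oxygen.

The step drawn here, read from left to right, is a 1,3-dipolar cycloaddition of a nitrile sulfide to a carbonyl group. This way round is one of two ways in which these two partners could add; calculation alone does not settle which way such partners take in an experiment.

Which bonds change? C1-C6 forms between the two carbons, and S9-O5 forms between sulfur and oxygen. C1-N7, drawn triple, drops to a double bond. C6-O5 drops to a single bond.

What becomes of the drawn charges? N7 bears a formal positive charge and S9 a formal negative charge in the nitrile sulfide; the product bears neither. That product is a five-membered ring, with C6 drawn as a stereocentre.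

Nothing was optimised in a solvent model: the gas-phase geometries are kept, and the energy in such a model is computed on them as they are; one level serves throughout, B3LYP-D3(BJ)/def2-SVP, and the energies are electronic; every barrier is taken from the separated molecules.

This step has a barrier of 15.0 kcal/mol in the gas phase and one of 17.2 kcal/mol in a conductor-like polarizable continuum model of toluene: a change of +2.2 kcal/mol.

Taking the 52 counted steps of the class together, eight of ten shifts lie from +1.2 kcal/mol to +2.7 kcal/mol, around a median of +1.9 kcal/mol; this step, itself not counted, lies within that span; such counts kept out most steps for which a remark of their own is given, as one is above.

If a further step of this class is in question, the class's rule gives that step's barrier in the conductor-like model of toluene as the one in the gas phase plus 1.9 kcal/mol, the margin being 0.8 kcal/mol, the span's greatest distance from the median; that margin is on the change of medium alone.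

On the present step 15.0 kcal/mol plus 1.9 kcal/mol comes out at 16.9 kcal/mol; the barrier computed in the conductor-like model of toluene is 17.2 kcal/mol, a distance of 0.3 kcal/mol, inside the margin; had nothing been added, 2.2 kcal/mol would lie between the two.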